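`F/[CH:8]=[CH:6]/[CH:3]=[CH2:4].COC(=O)[C:9](F)=[CH2:7]>>COC(=O)[C@@:9]1(F)[C@H:8](F)[CH:6]=[CH:3][CH2:4][CH2:7]1`

`F/[CH:8]=[CH:6]/[CH:3]=[CH2:4].COC(=O)[C:9](Br)=[CH2:7]>>COC(=O)[C@:9]1(Br)[C@@H:8](F)[CH:6]=[CH:3][CH2:4][CH2:7]1`

Each of the two reactions drawn here, read from left to right, is a Diels-Alder reaction.

The single change between the two structures is the halogen on C9: fluorine in the fluoro member, bromine in the bromo member. Everything else is common to both reactions. The diene is a chain of four carbons, C8, C6, C3 and C4, with the double bonds C6-C8 and C4-C3 linked through the single bond C3-C6; C8 carries a fluorine and C4 is a methylene end. The dienophile is a methyl ester of an acrylic acid: C9 carries the methoxycarbonyl group and the halogen, and a double bond joins it to the methylene carbon C7. Two bonds form, C4-C7 and C8-C9, and no bond breaks. C4-C3 drops to a single bond, C6-C8 drops to a single bond, C7-C9 drops to a single bond, and C3-C6 rises to a double bond. The halogen stands directly on a reacting atom, C9, which gains the new bond to C8. Each product is a cyclohexene ring of six carbons, C4, C3, C6, C8, C9 and C7, with its double bond at C3-C6 and with the fluorine on C8 and the halogen on C9 on adjacent ring atoms.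

Every barrier below is an electronic energy in the gas phase; the zero of both barriers is the separated molecules; each structure is the one optimised at B3LYP-D3(BJ)/def2-SVP, whatever the level of its energy; no lower barrier is named where the two lie within 1.0 kcal/mol. For the fluoro member the barrier at M06-2X/def2-TZVP is 17.6 kcal/mol, for the bromo member it is 15.4 kcal/mol: the bromo member has the lower one, by 2.2 kcal/mol. At ωB97M-V/def2-TZVP, the fluoro member has a barrier of 18.7 kcal/mol and the bromo member one of 16.4 kcal/mol: the bromo member has the lower one, by 2.3 kcal/mol. Set against M06-2X/def2-TZVP, ωB97M-V/def2-TZVP moves the fluoro member's barrier by +1.1 kcal/mol and the bromo member's by +1.0 kcal/mol; the gap, the bromo member's barrier less the fluoro member's, goes from -2.2 kcal/mol to -2.3 kcal/mol: a move of 0.1 kcal/mol. Over 3,577 counted pairs, made of 3,821 reactions of this class, the sizes of the moves have these medians: 0.8 kcal/mol for a barrier, 0.2 kcal/mol for a gap; for eight of ten gaps the move is 0.3 kcal/mol or less; of the 1,957 pairs whose gap is called at M06-2X/def2-TZVP, the order is kept at ωB97M-V/def2-TZVP by 1,832, turned round by none and too close to call for 125; this pair is one of those counted. For a further pair of this class, carry the gap over from M06-2X/def2-TZVP to ωB97M-V/def2-TZVP unchanged and allow 0.3 kcal/mol, which covers eight cases of ten; a barrier by itself moves by 0.8 kcal/mol in the median, at least twice as far as a gap (0.2 kcal/mol); none of these numbers says how accurate either level is. Here the gap moves by 0.1 kcal/mol and so lies within the 0.3 kcal/mol that eight of ten keep; the pair's order holds: the bromo member has the lower barrier at M06-2X/def2-TZVP and at ωB97M-V/def2-TZVP.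

How often such an estimate holds was counted on some computed cases of the class; for further cases it may hold less often.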